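At the reactant end of the path every bond is as drawn in the two molecules, the alkene `[CH2:4]=[CH2:2]` and the peracid `N#Cc1cccc([C:7](=[O:9])[O:10][OH:6])c1`. The whole step reads `[CH2:4]=[CH2:2].N#Cc1cccc([C:7](=[O:9])[O:10][OH:6])c1>>[CH2:4]1[CH2:2][O:6]1.N#Cc1cccc([C:7]([OH:9])=[O:10])c1`. As drawn, from left to right, this step is an epoxidation of an alkene by a peracid (the Prilezhaev reaction).

In the alkene, C4 and C2 are joined by a double bond. In the peracid, O6 carries H6 and is bonded to O10; O10 is bonded to C7, which also holds O9 by a double bond and carries the benzene ring. That ring and its cyano group are the same on both sides of the equation. One product, `C1CO1`, is a ring of three atoms; the other, `N#Cc1cccc(C(=O)O)c1`, is the acid.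

Reading the two sides against each other, O6 leaves the peracid and is bonded to both C4 and C2, so C4-O6 and C2-O6 form and O6-O10 breaks. H6 passes from O6 to O9: O6-H6 breaks and H6-O9 forms. In the drawing, too, C4-C2 drops to a single bond, C7-O9 drops to a single bond and O10-C7 rises to a double bond.

An equation names the bonds that differ between its two sides; the place of the energy maximum and the sequence of these changes stay open. What follows traces the path from the reactant end onward, atom by atom.

The setting, unless another is named: electronic energy, B3LYP-D3(BJ)/def2-SVP, the gas phase, with a barrier measured from the complex of the two partners. By bond order is meant the Wiberg bond order in the IAO basis, by charge the IAO charge.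

The atom to watch is O6, with its distances to C4 and C2 and its bonds to H6 and O10. The point at 3% of the stretch of the path in which the bonds change has an electronic energy at B3LYP-D3(BJ)/def2-SVP in the gas phase of 8.1 kcal/mol above the complex of the two partners, with 2.44 Å for C4-O6 (bond order 0.05), 2.46 Å for C2-O6 (0.05), 1.74 Å for H6-O9 (0.10), 0.99 Å for O6-H6 (0.75), 1.47 Å for O6-O10 (0.91).

Where does the transition state lie? The transition state is reached at 44% of the stretch of the path in which the bonds change. The step has, as computed, an 18.5 kcal/mol barrier at B3LYP-D3(BJ)/def2-SVP in the gas phase, in electronic energy, above the complex of the two partners. Beside it stands a 27.0 kcal/mol barrier at ωB97M-V/def2-TZVP//B3LYP-D3(BJ)/def2-SVP in the gas phase, in electronic energy, above the complex of the two partners.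

How far have the forming and breaking bonds come by then? The several forming and breaking bonds have made 29% of their change in bond order at the transition state, on average: by that measure (under 40% early, over 60% late) it is early; where it lies on the way, in per cent of the stretch, is another measure. Which has come further at that point, C2-O6 or O6-H6? At the transition state, C2-O6 is further along than O6-H6.

The path runs in one stage. Do the two bonds to the alkene carbons change together or one after the other? Along the path C4-O6 and C2-O6 change together. And the two bonds at H6? Along the path H6-O9 and O6-H6 change together. How do the bonds at H6 stand against C4-O6? Along the path C4-O6 changes before O6-H6. And O6-O10 against H6-O9? Along the path H6-O9 lags behind O6-O10. Where along the stretch does H6-O9 reach its midpoint? H6-O9 is half changed at 84% of the stretch of the path in which the bonds change.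

The atom to look at next is H6, with its bonds to O6 and O9. The point at 74% of the stretch of the path in which the bonds change has an electronic energy at B3LYP-D3(BJ)/def2-SVP in the gas phase of 7.7 kcal/mol above the complex of the two partners, with 1.77 Å for C4-O6 (bond order 0.67), 1.79 Å for C2-O6 (0.66), 1.49 Å for H6-O9 (0.28), 1.10 Å for O6-H6 (0.58), 2.09 Å for O6-O10 (0.18). The point at 74% of that stretch is not the path's end: its energy stands 67.1 kcal/mol above the minimum at the product end of the path. The calculation gives a -59.4 kcal/mol reaction energy at B3LYP-D3(BJ)/def2-SVP in the gas phase, in electronic energy, between the minima at the two ends of the path.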